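My question is simple: how high is the barrier of this step, when one saddle point seems to carry several numbers?

Let us begin with the ring of atoms in which the bonds change, as the step is drawn: `C=CC[N:6]=[N+:1]=[N-:4].C[C:9]#[C:3]c1ncco1>>C=CC[n:6]1[n:1][n:4][c:3](-c2ncco2)[c:9]1C`. Five atoms make up that ring at the transition state: N6, N1 and N4 from the azide, C3 and C9 from the alkyne. N6 carries the allyl group, C9 the methyl group, and C3 the oxazole ring. The new bonds are N6-C9 and N4-C3, and they close the ring.

The step drawn here, read from left to right, is a 1,3-dipolar cycloaddition of an azide to an alkyne.

Now your question can be put properly. How high does the saddle point stand above the complex of the two partners? And what becomes of that height as we go from one kind of energy to the next?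

We need a convention before any number: energies are given in electronic energy at ωB97M-V/def2-TZVP//B3LYP-D3(BJ)/def2-SVP in the gas phase, unless something else is named, and a barrier is counted from the complex of the two partners. On that footing, the calculation finds a barrier of 23.5 kcal/mol in electronic energy above the complex of the two partners at ωB97M-V/def2-TZVP//B3LYP-D3(BJ)/def2-SVP in the gas phase. This is the bare electronic energy, and every other kind starts from here.

Take zero-point energy next. The saddle point then has a barrier of 23.7 kcal/mol in electronic energy with zero-point energy above the complex of the two partners at ωB97M-V/def2-TZVP//B3LYP-D3(BJ)/def2-SVP in the gas phase.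

The next quantity is the heat taken up at constant pressure in reaching the saddle point. For this step, the computed value is a barrier of 22.6 kcal/mol in enthalpy above the complex of the two partners at ωB97M-V/def2-TZVP//B3LYP-D3(BJ)/def2-SVP in the gas phase. Seen as a shift, going from electronic energy to enthalpy at B3LYP-D3(BJ)/def2-SVP in the gas phase moves the barrier, counted from the complex of the two partners, by 0.9 kcal/mol, which counts as about the same.

Free energy comes next, and the harmonic treatment gives a barrier of 26.7 kcal/mol in free energy (harmonic, 1 atm) above the complex of the two partners at ωB97M-V/def2-TZVP//B3LYP-D3(BJ)/def2-SVP in the gas phase. As a shift, going from electronic energy to free energy (harmonic, 1 atm) at B3LYP-D3(BJ)/def2-SVP in the gas phase raises the barrier, counted from the complex of the two partners, by 3.2 kcal/mol.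

Now take the treatment of the low modes. With this treatment, the step has a barrier of 25.3 kcal/mol in free energy (low modes after Grimme, 1 atm) above the complex of the two partners at ωB97M-V/def2-TZVP//B3LYP-D3(BJ)/def2-SVP in the gas phase. Put as a shift, going from electronic energy to free energy (low modes after Grimme, 1 atm) at B3LYP-D3(BJ)/def2-SVP in the gas phase raises the barrier, counted from the complex of the two partners, by 1.8 kcal/mol.

The standard state is the last choice to look at. The harmonic treatment then gives a barrier of 26.7 kcal/mol in free energy (harmonic, 1 M) above the complex of the two partners at ωB97M-V/def2-TZVP//B3LYP-D3(BJ)/def2-SVP in the gas phase. With the low modes after Grimme, the step has a barrier of 25.3 kcal/mol in free energy (low modes after Grimme, 1 M) above the complex of the two partners at ωB97M-V/def2-TZVP//B3LYP-D3(BJ)/def2-SVP in the gas phase.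

So each of these is the barrier of the same saddle point, and each needs its label whenever you quote it.

Where does the step lead? The step has a reaction energy of -71.3 kcal/mol in electronic energy between the minima at the two ends of the path at B3LYP-D3(BJ)/def2-SVP in the gas phase. The path has a reaction energy of -74.1 kcal/mol in electronic energy between the minima at the two ends of the path at ωB97M-V/def2-TZVP//B3LYP-D3(BJ)/def2-SVP in the gas phase.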